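Which bonds must be made and broken in `CC[C:4](C)=[N+:3]=[N-:9].COC[N:1]=[CH2:7]>>CC[C@:4]1(C)[N:3]=[N:9][N:1](COC)[CH2:7]1`, what does each reacting atom carry, and what barrier does the calculation give for the step? As drawn, from left to right, this step is a 1,3-dipolar cycloaddition of a diazo compound to an imine. The bonds to be made are C4-C7 and N9-N1, and the drawing shows no bond broken outright: C4-N3 drops to a single bond, and C7-N1 drops to a single bond. In the diazo compound, C4 carries a methyl group and an ethyl group and is double-bonded to N3, which bears the formal positive charge; the terminal N9 bears the formal negative charge. In the imine, C7 is a methylene end, double-bonded to N1, and N1 carries a methoxymethyl group. The product is a five-membered ring with no formal charges. C4 is now a ring carbon bearing the methyl group, the ethyl group, N3 and C7, and it is a stereocentre as drawn. C7 is a ring methylene between C4 and N1, and N1 bears the methoxymethyl group, C7 and N9. The geometries come from B3LYP-D3(BJ)/def2-SVP; the barriers, electronic energies in the gas phase, count from the separated molecules. 12.0 kcal/mol at M06-2X/def2-TZVP, 10.0 kcal/mol at ωB97M-V/def2-TZVP: this step's barrier moves by -2.0 kcal/mol between the two. Eight of ten of the 67 steps of its class computed alike show a move between -2.4 kcal/mol and -0.9 kcal/mol, with a median of -1.8 kcal/mol: this step lies inside that span. For a next step of this class computed alike, add the class's median to its barrier at M06-2X/def2-TZVP and allow 0.9 kcal/mol either way for the barrier at ωB97M-V/def2-TZVP: the sum lay that near in eight of ten or more of the steps counted. With nothing added this step's barriers at M06-2X/def2-TZVP and at ωB97M-V/def2-TZVP lie 2.0 kcal/mol apart; with the median added the sum reads 10.2 kcal/mol and misses by 0.2 kcal/mol: within the allowance. This step is one of the 67 steps counted.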